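`O=C(O)c1ccc([NH:6][C@H:5]2[C@@H:3]([OH:10])[C@H:8]([OH:9])[C@@H:7]([OH:11])[C@@H:2]([CH3:1])[O:4]2)cc1`

A: The ring C2-C7-C8-C3-C5-O4 is the part that moves, and here is the whole molecule: `O=C(O)c1ccc([NH:6][C@H:5]2[C@@H:3]([OH:10])[C@H:8]([OH:9])[C@@H:7]([OH:11])[C@@H:2]([CH3:1])[O:4]2)cc1`.
B: Every ring carbon carries a group. C1 is a methyl on C2; O11 on C7, O9 on C8 and O10 on C3 are hydroxyls; and N6 on C5 is an amine nitrogen linking the ring to a benzene ring with a carboxylic acid at its far end.
A: C2 and C5 both flank O4, then, with the methyl on one side and the nitrogen on the other. The drawing fixes the configuration at each ring carbon and leaves the fold of the ring open.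
B: The step is a tetrahydropyran ring leaving its chair.
A: What are we working from?
B: Both energies and geometries were obtained with OrbMol v2, which is a neural network potential.
A: Which way does each group point at the start?
B: In the chair, C1 on C2 is axial, O11 on C7 is equatorial, O9 on C8 is equatorial, O10 on C3 is equatorial and N6 on C5 is axial.
A: Is this chair the lower of the two?
B: Whether this chair is the lower of the two was not computed.
A: Where does the ring go from here, and what happens to its pucker on the way?
B: A chair lies at the start and a boat-like form at the end. At the top the ring's puckering amplitude comes to 0.58 Å; it is 0.56 Å in the chair and 0.71 Å in the boat-like form.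
A: What does the passage cost?
B: Barriers count from the starting form, as gas-phase electronic energy, except where stated. The ring crosses a saddle point 10.6 kcal/mol above the start in electronic energy, and the same crossing carries a free energy barrier of 10.5 kcal/mol at 298 K (low modes after Grimme).
A: How firm is that figure?
B: The path was traced from a single initial conformer.
A: And where does the boat-like form end up?
B: The second minimum sits 6.9 kcal/mol above the first in electronic energy. The free energy of the step at 298 K comes to 6.1 kcal/mol. That leaves 3.7 kcal/mol in electronic energy for the reverse step.
A: How faithful are these energies to their source?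
B: The potential approximates ωB97M-V in def2-TZVPD.
A: What lies beyond this one path?
B: Other ways out of this chair, and the other chair, were not computed.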